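I begin with what the forecaster could see. It saw the structures and the bonds that change. It saw no number from any calculation. So I start where it started, with the drawing: `Clc1c(C)[c:8](nc2nc(C)ccc12)[Cl:7].c1cc[c:2]([O-:4])cc1>>c1cc[c:2](cc1)[O:4][c:8]1c(c(Cl)c2c(n1)nc(cc2)C)C.[Cl-:7]`.

In kind, the step is an attack by an anionic nucleophile at a halogen-bearing aromatic carbon.

I read the drawing first. The substrate has two fused rings of six atoms each, and these rings hold two nitrogens. C8 bears Cl7. One neighbour of C8 is a ring nitrogen, and the other neighbour is a carbon with a methyl group. A second chlorine sits on another ring carbon and stays in place. The phenoxide carries its negative charge on O4, and O4 is bonded to C2. C8-O4 forms. C8-Cl7 breaks. Chloride is the second product.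

Now the forecaster's reasoning. The forecaster reasoned that the ring would be a good acceptor of negative charge. It thought the ring nitrogen next to C8 would stabilise the charge brought in by attack. The forecaster judged that chloride would be a good leaving group. The forecaster argued that phenoxide would gain less from attack than an alkoxide, and it reasoned that this would raise the barrier. The forecaster expected the methyl group next to C8 to push the barrier up a little further. The forecaster inferred a barrier from these points.

The forecaster then turned to geometry. The forecaster thought that a poor nucleophile would need to come in close before chloride left. It reasoned that C8-O4 would be well stretched against a finished ether bond, and it expected C8-Cl7 to be moderately elongated.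

I go to the calculation now. Both energies and geometries were computed with the neural network potential OrbMol v2. Gas-phase free energy (low modes after Grimme, 298 K, 1 atm) is meant, counted from the partners' complex.

How high is the climb? This step has an 8.7 kcal/mol barrier. The blind forecast of 15.0 kcal/mol for the barrier proved 6.3 kcal/mol too high. For the whole step I write down a reaction energy of -23.2 kcal/mol between the path's two minima, where the products remain together as one complex. Just one starting conformer and arrangement of the partners was followed.

Next I need the electrons. The charges and the Wiberg bond orders are from GFN2-xTB. The phenoxide has given up electron density at the saddle point. The substrate has taken up electron density at the transition state. Inside the phenoxide, the saddle point shows C2-O4 with a bond order of 1.19 at the saddle.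

I take the oxygen side. The saddle point has C8-O4 measuring 1.83 Å in the transition state. The forecast of 1.85 Å for C8-O4 was 0.02 Å too long. The same structure has C8-O4 with a bond order of 0.45. The product has C8-O4 of length 1.36 Å at the end of the path.

That leaves the chlorine side. The reactant has a C8-Cl7 length of 1.75 Å in the path's first minimum. The saddle point has C8-Cl7 with a bond order of 0.89 at the saddle and C8-Cl7 measuring 1.80 Å at the saddle point. The forecast of 2.12 Å for C8-Cl7 was 0.32 Å too long. The potential imitates ωB97M-V in def2-TZVPD. To agree with DFT on steps of this kind, the energy of the saddle point was lowered by three tenths of a kcal/mol.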